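At first sight of the two structures the forecaster pictured an exchange across four atoms. Partner A is `[O:4]=[CH:2]O`, which bears C2 and O4, and partner B is `[H]/N=[C:8](/C)[OH:9]`, which bears C8 and O9. As drawn, O9 keeps its hydrogen and moves from C8 to C2, and O4 takes its place on C8. Two bonds form, O9-C2 and C8-O4, and one breaks, C8-O9, while C2-O4 drops to a single bond. The carbon C8 keeps its nitrogen and its methyl group, and C2 keeps its hydrogen and its hydroxyl group. In the product C2 bears three oxygens, and O4 bridges C2 and C8. At the transition state the reacting atoms C8, O9, C2 and O4 form a ring of four atoms.

What height would a ring of this kind call for? The forecaster reasoned that a four-membered cyclic transition state would pay a geometric penalty, because C8 would have to hold an incoming and an outgoing oxygen at a tight angle. It thought that the carbonyl oxygen O4 would be a weak nucleophile toward C8. It reasoned that the nitrogen lone pair could push electron density into C8 and that C2 should be electrophilic enough to accept O9. It concluded that neither feature would remove the penalty, and that the barrier should carry it.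

Where on the path should the saddle point lie? The forecaster reasoned that the energy change should stay close to balance, since the step would trade the double bond of the carbonyl for an extra single bond at C2 and one single bond at C8 for another. With such a balance and a synchronous exchange, the transition state should sit near the middle of the path.

How long should the bonds around O9 be at that point? The forecaster expected C8-O9 and O9-C2 to be stretched to the same intermediate length, because O9 would be the atom passed between the two carbons.

Now to the calculation, and to the height of the climb. The path runs in one stage. Energies are given in electronic energy at B3LYP-D3(BJ)/def2-SVP in the gas phase, unless something else is named, and a barrier is counted from the separated molecules. The calculation gives a barrier in electronic energy above the separated molecules at M06-2X/def2-TZVP//B3LYP-D3(BJ)/def2-SVP in the gas phase that comes to 59.4 kcal/mol. Beside it stands a barrier in electronic energy above the separated molecules at ωB97M-V/def2-TZVP//B3LYP-D3(BJ)/def2-SVP in the gas phase that comes to 57.7 kcal/mol. The figure used from here on is a barrier in electronic energy above the separated molecules at B3LYP-D3(BJ)/def2-SVP in the gas phase that comes to 55.4 kcal/mol. The blind forecast of 45.0 kcal/mol for the barrier in electronic energy above the separated molecules at B3LYP-D3(BJ)/def2-SVP in the gas phase lies 10.4 kcal/mol under the calculated value.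

What does the shape of the saddle point cost each molecule? Partner A needs 22.8 kcal/mol of electronic energy to distort partner A into its transition-state shape at B3LYP-D3(BJ)/def2-SVP in the gas phase. Partner B needs 43.6 kcal/mol of electronic energy to distort partner B into its transition-state shape at B3LYP-D3(BJ)/def2-SVP in the gas phase. Next comes an electronic interaction energy of -10.9 kcal/mol between the two distorted partners at the transition state at B3LYP-D3(BJ)/def2-SVP in the gas phase.

The bonds around O9 are the next question. The optimised saddle point has O9-C2 at 1.67 Å at the transition state. The forecast of 1.95 Å for O9-C2 is 0.28 Å longer than the calculated value. For the breaking bond the path has C8-O9 at 1.36 Å at the reactant end of the path and C8-O9 at 1.80 Å at the transition state. The forecast of 1.95 Å for C8-O9 is 0.15 Å longer than the calculated value and counts as a hit. For the other forming bond, C8-O4 at the transition state, 1.95 Å, is longer than C8-O9, 1.80 Å.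

Which way does charge pass between the two molecules? Bond orders are Wiberg bond orders in the IAO basis and charges are IAO charges. Among the frontier orbitals, the gap from the HOMO of partner B to the LUMO of partner A at B3LYP-D3(BJ)/def2-SVP, 7.3 eV, is smaller than the gap from the HOMO of partner A to the LUMO of partner B at B3LYP-D3(BJ)/def2-SVP, 8.6 eV. Partner B has given up 0.16 e of charge at the transition state, and partner A has taken up 0.16 e of charge at the transition state. On the carbonyl oxygen the path has -0.38 e on O4 at the reactant end of the path and -0.54 e on O4 at the transition state.

One question remains: how far has each bond come at the saddle point? The two forming bonds show an O9-C2 bond order of 0.57 and a C8-O4 bond order of 0.30. The breaking bond shows a C8-O9 bond order of 0.46, and the carbonyl bond shows a C2-O4 bond order of 1.33. For the forming bond at C2, O9-C2 has covered 56% of the way to its product bond order. For the breaking bond, C8-O9 has covered 57% of the way to its product bond order. On the side of O4, C8-O4 has covered 30% of the way to its product bond order, and at the transition state, C8-O4 is less advanced than C8-O9. Over the ring, the three forming and breaking bonds have made 48% of their change in bond order on average at the transition state. The same point has a synchronicity of 0.81 at the transition state. On the position of the saddle point along the path: the blind forecast that the transition state would be central holds: this is a central transition state.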